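`[CH3:8][OH:7].C1CC([N:3]=[CH2:1])C1>>[CH2:8]=[O:7].C1CC([NH:3][CH3:1])C1`

`[CH3:8][OH:7].Fc1ccccc1[N:3]=[CH2:1]>>[CH2:8]=[O:7].Fc1ccccc1[NH:3][CH3:1]`

The two reactions drawn here belong to one class: read from left to right, each is an uncatalysed transfer of two hydrogens from an alcohol to an imine.

The cyclobutyl member and the 2-fluorophenyl member share one alcohol, methanol, and one reacting unit on the other partner: an imine, with C1, a methylene carbon, double-bonded to N3. In methanol, C8 carries O7, H7 sits on O7, and H8 is one of the three hydrogens on C8. The same changes take place in each member. H8-C8 breaks and H8-C1 forms, which passes H8 from C8 to C1. O7-H7 breaks and H7-N3 forms, which passes H7 from O7 to N3. C8-O7 rises to a double bond, and C1-N3 drops to a single bond. The one group that is changed sits directly on N3, an atom that gains a bond. In the cyclobutyl member, N3 carries a saturated four-membered carbon ring, attached through one ring carbon. In the 2-fluorophenyl member, N3 carries a benzene ring, attached through one ring carbon, with a fluorine on the neighbouring ring carbon. Methanol becomes formaldehyde in each member. The other product is a secondary amine: N3 carries the former H7, the changed group and a methyl group built on C1.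

Electronic energy and the gas phase hold for every barrier here; a barrier means, for both members, the height above the separated molecules; the geometries come from B3LYP-D3(BJ)/def2-SVP for both levels; no lower barrier is named where the two lie within 1.0 kcal/mol.

At B3LYP-D3(BJ)/def2-SVP the calculation gives 17.7 kcal/mol for the cyclobutyl member and 16.8 kcal/mol for the 2-fluorophenyl member: 0.9 kcal/mol apart, and so too close to call.

The cyclobutyl member comes to a barrier of 29.3 kcal/mol at ωB97M-V/def2-TZVP, the 2-fluorophenyl member to one of 28.1 kcal/mol; between the two lies a gap of 1.2 kcal/mol, the 2-fluorophenyl member being the lower.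

Between B3LYP-D3(BJ)/def2-SVP and ωB97M-V/def2-TZVP the two barriers move by +11.6 kcal/mol (the cyclobutyl member) and +11.3 kcal/mol (the 2-fluorophenyl member); the gap between the two, counted as the 2-fluorophenyl member's barrier less the cyclobutyl member's, changes from -0.9 kcal/mol to -1.2 kcal/mol, by 0.3 kcal/mol.

With 166 pairs of 154 reactions of this class counted, a barrier's move has a median size of 10.8 kcal/mol, a gap's move one of 0.4 kcal/mol, and eight of ten gaps move by no more than 0.7 kcal/mol; 95 of the pairs have a gap that is called at B3LYP-D3(BJ)/def2-SVP: at ωB97M-V/def2-TZVP the order is kept in 77 of these, turned round in none and too close to call in 18; this pair is one of those counted.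

Where a further pair of the class comes in, the gap at B3LYP-D3(BJ)/def2-SVP carries over to ωB97M-V/def2-TZVP as it is, within 0.7 kcal/mol in eight cases of ten; the barriers themselves move at least twice as far: 10.8 kcal/mol in the median against 0.4 kcal/mol; how true either level is lies outside these numbers.

For this pair the gap's move is 0.3 kcal/mol: within the 0.7 kcal/mol of eight in ten; too close to call at B3LYP-D3(BJ)/def2-SVP, the pair's order is called at ωB97M-V/def2-TZVP: the 2-fluorophenyl member has the lower barrier.

How often such an estimate holds was counted on some computed cases of the class; for further cases it may hold less often.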